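Let us start with what the drawing shows. The reactant `[H]/[N:3]=[CH:5]/[CH:1]1C(C)(N)N[C:2]1=O` is a four-membered ring: C1, the carbonyl carbon C2, a ring nitrogen, and a carbon that carries a methyl group and an amino group. C1 bears one substituent outside the ring, the carbon C5, which is double-bonded to N3, and N3 holds a hydrogen. So C2 has an oxygen and a ring nitrogen on it, and C1 is its ring neighbour.

Now the product, `CC1(N)N[C:2](=O)[NH:3][CH:5]=[CH:1]1`. Here we have a six-membered ring, and C2 sits between two nitrogens. Reading across, N3-C2 forms and C2-C1 breaks. C1-C5 rises to a double bond, and N3-C5 drops to a single bond. The carbonyl carbon leaves C1 and arrives at N3, with C5 as the bridge between them. At the saddle point the reacting atoms C1, C2, N3 and C5 make up a ring of four atoms.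

The saddle point and the minima on both sides of it come from optimisations at B3LYP-D3(BJ)/def2-SVP, and the remaining levels are single points on those structures. What do we want to know? How high is the barrier at the level of the geometries? What does each of the other levels give for it, and how much energy does the step release? By how much does each differ from the first?

We fix our convention before any energy goes on the board: unless something else is named, an energy here is an electronic energy at B3LYP-D3(BJ)/def2-SVP in the gas phase, and a barrier is counted from the minimum at the reactant end of the path.

For the barriers, keeping the structures of the saddle point and of the minima on both sides as B3LYP-D3(BJ)/def2-SVP gave them, the barrier in electronic energy above the minimum at the reactant end of the path in the gas phase is 47.1 kcal/mol at B3LYP-D3(BJ)/def2-SVP, 47.7 kcal/mol at B3LYP/def2-SVP and 49.7 kcal/mol at ωB97M-V/def2-TZVP.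

Next the two ends of the path. With the geometries' own level we get a reaction energy of -32.0 kcal/mol in electronic energy between the minima at the two ends of the path at B3LYP-D3(BJ)/def2-SVP in the gas phase. The same functional taken bare of its correction term yields a reaction energy of -31.6 kcal/mol in electronic energy between the minima at the two ends of the path at B3LYP/def2-SVP//B3LYP-D3(BJ)/def2-SVP in the gas phase. The third level comes out with a reaction energy of -29.5 kcal/mol in electronic energy between the minima at the two ends of the path at ωB97M-V/def2-TZVP//B3LYP-D3(BJ)/def2-SVP in the gas phase.

Now the shifts of the barrier, in the same order. For the second level, going from B3LYP-D3(BJ)/def2-SVP to B3LYP/def2-SVP//B3LYP-D3(BJ)/def2-SVP, in electronic energy in the gas phase, moves the barrier, counted from the minimum at the reactant end of the path, by 0.7 kcal/mol, which counts as about the same. For the third, going from B3LYP-D3(BJ)/def2-SVP to ωB97M-V/def2-TZVP//B3LYP-D3(BJ)/def2-SVP, in electronic energy in the gas phase, raises the barrier, counted from the minimum at the reactant end of the path, by 2.6 kcal/mol.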